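I make molecules for a living, so with `CC[C:2]#[N+:6][C-:1](C)C.N#CC[N:5]=[CH2:3]>>CC[C:2]1=[N:6][C:1](C)(C)[N:5](CC#N)[CH2:3]1` I start from the frontier orbitals of the two molecules going in. Here partner A is `CC[C:2]#[N+:6][C-:1](C)C`, which bears C1, C2 and N6, and partner B is `[CH2:3]=[N:5]CC#N`, which bears C3 and N5. The step drawn here, read from left to right, is a 1,3-dipolar cycloaddition of a nitrile ylide to an imine. The calculation places the HOMO of partner A at -4.9 eV at B3LYP-D3(BJ)/def2-SVP and the LUMO of partner A at 0.2 eV at B3LYP-D3(BJ)/def2-SVP. Its counterpart comes with the HOMO of partner B at -7.7 eV at B3LYP-D3(BJ)/def2-SVP and the LUMO of partner B at -0.9 eV at B3LYP-D3(BJ)/def2-SVP. Which way can electrons run between them? Pairing the orbitals across the two partners, the gap from the HOMO of partner A to the LUMO of partner B at B3LYP-D3(BJ)/def2-SVP, 4.0 eV, is smaller than the gap from the HOMO of partner B to the LUMO of partner A at B3LYP-D3(BJ)/def2-SVP, 7.9 eV.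

Now the drawing. C2 carries an ethyl group and is triply bonded to N6, which bears a formal plus charge. C1 bears a formal minus charge and two methyl groups. On the other molecule, C3 is a bare methylene end, double-bonded to N5, and N5 carries the cyanomethyl group. Two bonds form, C2-C3 and C1-N5. C3-N5 drops to a single bond, and C2-N6 drops to a double bond. The product holds a five-membered ring. That leaves several open questions. Do the two new bonds come along in step? How much charge has moved by the saddle point? What does it cost to bend each partner into shape?

The saddle point shows 2.27 Å for C2-C3 and 2.71 Å for C1-N5 at the transition state. The finished ring has C2-C3 measuring 1.51 Å at the product end of the path and C1-N5 measuring 1.49 Å. How far has each new bond come? For that yardstick, charges are IAO charges and bond orders are Wiberg bond orders in the IAO basis, at B3LYP-D3(BJ)/def2-SVP. In the optimised structure, the bond order of C1-N5 at the transition state, 0.12, is smaller than that of C2-C3, 0.29. C2-C3 has made 24% of its change in bond order at the transition state, and C1-N5 has made 11% of its change in bond order. The drawn double bond of partner B stands at a C3-N5 bond order of 1.68. On average the two forming bonds stand at 17% of their change in bond order, and the transition state is early. And the electrons? Partner A has given up 0.24 e of charge at the transition state, and partner B has taken up 0.24 e of charge at the transition state.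

Now for the energies, where energies are given in electronic energy at ωB97M-V/def2-TZVP//B3LYP-D3(BJ)/def2-SVP in the gas phase and a barrier is counted from the separated molecules, unless something else is named. Getting partner A ready takes 5.7 kcal/mol of electronic energy to distort partner A into its transition-state shape at B3LYP-D3(BJ)/def2-SVP in the gas phase. Partner B needs 5.5 kcal/mol of electronic energy to distort partner B into its transition-state shape at B3LYP-D3(BJ)/def2-SVP in the gas phase. Against that bill stands an electronic interaction energy of -17.9 kcal/mol between the two distorted partners at the transition state at B3LYP-D3(BJ)/def2-SVP in the gas phase.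

How high is the climb to the saddle point? The climb comes out as a -2.9 kcal/mol barrier in electronic energy above the separated molecules at ωB97M-V/def2-TZVP//B3LYP-D3(BJ)/def2-SVP in the gas phase. Beside it stands a 3.1 kcal/mol barrier in electronic energy above the complex of the two partners at ωB97M-V/def2-TZVP//B3LYP-D3(BJ)/def2-SVP in the gas phase. The minus sign means that the saddle point lies below the separated molecules, which first bind to a complex 6.0 kcal/mol below them. Where does the step end, once the ring is closed? The calculation ends it with a reaction energy of -72.3 kcal/mol in electronic energy between the separate, relaxed molecules of the two sides at ωB97M-V/def2-TZVP//B3LYP-D3(BJ)/def2-SVP in the gas phase.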